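Notes to self on what "the barrier" of this azide plus alkene step means. Start from the drawings: `N#CC[N:4]=[N+:6]=[N-:2].COC[CH:3]=[CH2:1]>>COC[C@H:3]1[N:4](CC#N)[N:6]=[N:2][CH2:1]1`. In the azide `N#CC[N:4]=[N+:6]=[N-:2]`, N4 carries a methylene group that bears a cyano group; N6 sits in the middle and N2 is the free end. In the alkene `[CH2:1]=[CH:3]COC`, C1 is the unsubstituted methylene end, and C3 carries a methylene group that is linked to a methoxy group. The new bonds are N4-C3 and N2-C1, and the reacting atoms form a ring of five atoms at the transition state. C3-C1 and N4-N6 each drop to a single bond. The product `COC[C@@H]1CN=NN1CC#N` keeps one nitrogen-nitrogen double bond inside its ring.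

The forecaster reasoned that the cyanomethyl group should pull electron density out of the azide and make it a somewhat better partner than a plain alkyl azide. It thought that the ether oxygen would do little to the alkene. With neither partner specially set up for reaction, the forecaster expected a barrier typical of unactivated components. For the reaction energy, the forecaster argued that trading two pi bonds for two sigma bonds should release energy, though it expected the release to be limited by what the azide gives up.

Convention for what comes next: the level is ωB97M-V/def2-TZVP//B3LYP-D3(BJ)/def2-SVP in the gas phase and the energies are given in electronic energy, unless something else is named; a barrier is counted from the separated molecules. On the height of the saddle point, the blind forecast of 22.0 kcal/mol for the barrier in electronic energy above the separated molecules at ωB97M-V/def2-TZVP//B3LYP-D3(BJ)/def2-SVP in the gas phase came out 8.3 kcal/mol too high. The blind forecast of -26.0 kcal/mol for the reaction energy in electronic energy between the separate, relaxed molecules of the two sides at ωB97M-V/def2-TZVP//B3LYP-D3(BJ)/def2-SVP in the gas phase came out 10.8 kcal/mol too high.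

Now the kinds of energy, one after another. The calculation gives a barrier of 13.7 kcal/mol in electronic energy above the separated molecules at ωB97M-V/def2-TZVP//B3LYP-D3(BJ)/def2-SVP in the gas phase. Next stands a barrier of 15.2 kcal/mol in electronic energy with zero-point energy above the separated molecules at ωB97M-V/def2-TZVP//B3LYP-D3(BJ)/def2-SVP in the gas phase. Then comes a barrier of 14.4 kcal/mol in enthalpy above the separated molecules at ωB97M-V/def2-TZVP//B3LYP-D3(BJ)/def2-SVP in the gas phase. The free-energy version is a barrier of 28.9 kcal/mol in free energy (harmonic, 1 atm) above the separated molecules at ωB97M-V/def2-TZVP//B3LYP-D3(BJ)/def2-SVP in the gas phase. With the other handling of the low modes I get a barrier of 29.0 kcal/mol in free energy (low modes after Grimme, 1 atm) above the separated molecules at ωB97M-V/def2-TZVP//B3LYP-D3(BJ)/def2-SVP in the gas phase. The standard state of a free energy for dissolved species fixes every species at a concentration of one mole per litre in place of a gas at one atmosphere. On that state the computed value is a barrier of 27.0 kcal/mol in free energy (harmonic, 1 M) above the separated molecules at ωB97M-V/def2-TZVP//B3LYP-D3(BJ)/def2-SVP in the gas phase.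

Same geometries, other levels: the barrier in electronic energy above the separated molecules in the gas phase, always with the saddle point and the minima on both sides as optimised at B3LYP-D3(BJ)/def2-SVP, comes to 6.6 kcal/mol at B3LYP-D3(BJ)/def2-SVP, 4.9 kcal/mol at B3LYP-D3(BJ)/6-31G(d), 11.1 kcal/mol at PBE0-D3(BJ)/def2-TZVP and 13.7 kcal/mol at ωB97M-V/def2-TZVP. Against the geometry's own level, in electronic energy in the gas phase, the change from B3LYP-D3(BJ)/def2-SVP to PBE0-D3(BJ)/def2-TZVP//B3LYP-D3(BJ)/def2-SVP raises the barrier, counted from the separated molecules, by 4.5 kcal/mol. Also, in electronic energy in the gas phase, the change from B3LYP-D3(BJ)/def2-SVP to B3LYP-D3(BJ)/6-31G(d)//B3LYP-D3(BJ)/def2-SVP lowers the barrier, counted from the separated molecules, by 1.7 kcal/mol.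

Solvent models close the list. For acetonitrile, going from the gas phase to a conductor-like polarizable continuum model of acetonitrile at B3LYP-D3(BJ)/def2-SVP, in electronic energy, raises the barrier, counted from the separated molecules, by 3.2 kcal/mol. With the second model, going from the gas phase to the SMD (solvation model based on density) continuum model of acetonitrile at B3LYP-D3(BJ)/def2-SVP, in electronic energy, raises the barrier, counted from the separated molecules, by 1.7 kcal/mol. For toluene, going from the gas phase to a conductor-like polarizable continuum model of toluene at B3LYP-D3(BJ)/def2-SVP, in electronic energy, raises the barrier, counted from the separated molecules, by 1.7 kcal/mol. Finally, going from the gas phase to the SMD (solvation model based on density) continuum model of toluene at B3LYP-D3(BJ)/def2-SVP, in electronic energy, moves the barrier, counted from the separated molecules, by 0.1 kcal/mol, which counts as about the same.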